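For the step `C=[CH:7][CH:10]([OH:6])[NH:9][C:4](O)=[O:1]>>C=[CH:7][C:4](O)([OH:1])[NH:9][CH:10]=[O:6]`, how far does the barrier differ between two kinds of calculation on one set of geometries, does this step go with its class, and what is to be allowed for on a next step of the class? The bonds to be made are C4-C7 and O1-H6, and the bonds to be broken are C10-C7 and O6-H6. The steps classed with this one are steps that start from one molecule, taken from two public data sets and computed anew; they share one pattern of bonds with it: a carbon-carbon bond forms, a hydrogen-oxygen bond forms, a carbon-carbon bond breaks, a hydrogen-oxygen bond breaks, a carbon-oxygen single bond becomes a double bond and a carbon-oxygen double bond becomes a single bond. The class takes in which changing bonds share an atom and leaves out all else in a structure; in size the members go up to 10 non-hydrogen atoms. The reactant is a carbamic acid with a substituted nitrogen. N9 bears one hydrogen and links the acid carbon C4 to C10. C4 carries the double-bonded O1, a hydroxyl group and N9. C10 carries one hydrogen, the hydroxyl oxygen O6 with its hydrogen H6, N9 and C7, and C7 is the inner carbon of a vinyl group ending in a methylene. Beside the four bonds named, C10-O6 rises to a double bond and C4-O1 drops to a single bond. At the saddle point six of the seven named atoms form a ring, and the seventh lies outside it. The product is a formamide: C4 now bears the vinyl group, two hydroxyl groups and N9, and C10 bears one hydrogen, O6 and N9. Counted from the minimum at the reactant end of the path: electronic energies, gas phase, geometries from B3LYP-D3(BJ)/def2-SVP throughout. From B3LYP/def2-SVP to B3LYP-D3(BJ)/def2-SVP this step's barrier goes from 80.4 kcal/mol to 79.8 kcal/mol: by -0.6 kcal/mol. Among the 178 steps of its class computed alike the median move is -0.9 kcal/mol; between -1.9 kcal/mol and 0.0 kcal/mol lie eight of ten: this step lies inside that span. The class's median move, -0.9 kcal/mol, is smaller than the allowance, so it is the allowance that counts; for a next step computed alike expect the barrier at B3LYP-D3(BJ)/def2-SVP within 1.0 kcal/mol of its barrier at B3LYP/def2-SVP plus the class's median: eight of ten or more of the counted steps lay inside. This step's own barriers, 80.4 kcal/mol at B3LYP/def2-SVP and 79.8 kcal/mol at B3LYP-D3(BJ)/def2-SVP, differ by 0.6 kcal/mol; adding the median gives 79.5 kcal/mol and leaves 0.3 kcal/mol: within the allowance. This step is itself among the 178 steps counted.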